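In this case the forecaster could see the drawn structures, the list of bonds that change, the level, the medium and what was asked. It could see no energy and no length from the calculation. The reaction as drawn is `[CH2:5]1C[C@H]([C@@H]([C@@:9]1(C)[O:1][C:6](C)=[O:7])CC1C(=C(C([C@@]2(C=1O[C@@H](C2)C(C)(O)C)CC=C(C)C)=O)C(=O)C(C)C)O)C(=C)C>>CC(=CC[C@@]12C(=C(C[C@@H]3[C:9](=[CH:5]C[C@H]3C(C)=C)C)C(O)=C(C(C(C)C)=O)C2=O)O[C@@H](C1)C(O)(C)C)C.[O:1]=[C:6](C)[OH:7]`.

This is a loss of acetic acid from an acetate.

In the reactant, C9 belongs to a five-membered carbocycle and bears a methyl group and the acetate oxygen O1. Its ring neighbour C5 is a methylene carbon, and H5 is one of its two hydrogens. In the acetate unit, C6 is bonded to O1 and carries the carbonyl oxygen O7. As drawn, O7-H5 forms, while C9-O1 and C5-H5 break. C5-C9 rises to a double bond in the ring. C6-O7 falls to a single bond, and O1-C6 becomes double in the acetic acid that leaves.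

The forecaster pictured one cyclic arrangement in which O7 would take H5 from C5 as C9-O1 broke. It reasoned that the stretching of C9-O1 would outrun the proton transfer. It pictured a tight ion pair at the transition state, with a tertiary carbocation at C9. It thought that the methyl group and the two ring carbons on C9 should stabilize this charge well. It inferred that C9-O1 would be long at the transition state. It expected a moderate stretch of C5-H5. The forecaster argued that the five-membered ring should make the cyclic geometry cheap. It expected a lower barrier on these grounds than for primary or secondary esters. The forecaster reasoned that the gas phase would give no support to separated charge, and that this would keep the barrier up. It judged that entropy would change the free energy barrier only slightly.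

Now the calculation. The neural network potential OrbMol v2 supplied energies and structures. The potential approximates ωB97M-V with def2-TZVPD. Electronic energies were corrected by a small network taught on related steps at the potential's target DFT level. Gas-phase free energy (298 K, 1 atm, low modes after Grimme) is meant, counted from the path's first minimum.

The step as drawn has a reaction energy of -2.1 kcal/mol from start to end of the path, the products staying together as one complex. For the climb itself, the calculation shows a 31.3 kcal/mol barrier. The blind guess of 37.0 kcal/mol for the barrier proved 5.7 kcal/mol too high. A single initial conformer lies behind the barrier.

The structure of the saddle point comes next. The Wiberg bond orders were computed with GFN2-xTB. The acetate unit there shows C6-O7 with a bond order of 1.46 at the saddle point and O1-C6 with a bond order of 1.45. Between the two ring carbons the computed structure has C5-C9 with a bond order of 1.31. For the bond that H5 makes to oxygen, the saddle point has O7-H5 of length 1.50 Å in the transition state and O7-H5 with a bond order of 0.22. In the product the same pair of atoms has O7-H5 of length 0.98 Å at the product end.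

The breaking carbon-oxygen bond appears in the reactant as C9-O1 at 1.47 Å at the reactant end. The transition state has C9-O1 with a bond order of 0.17 at the saddle point and C9-O1 at 2.26 Å in the transition state. The guess of 2.35 Å for C9-O1 came out 0.09 Å too long.

For the breaking carbon-hydrogen bond, the reactant has a C5-H5 separation of 1.09 Å at the reactant end of the path. The transition state has C5-H5 with a bond order of 0.58 at the saddle and C5-H5 at 1.22 Å at the saddle point. The forecast of 1.27 Å for C5-H5 ended up 0.05 Å too long. A hydrogen bond that is not drawn joins a hydroxyl hydrogen to O1 at all three points. The correction enters the electronic energy only, and the thermal terms are the potential's own.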